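`C=CC[N+:3](=[CH2:5])[O-:9].C1CC1[CH:8]=[CH2:6]`

An allyl group sits on N3 of the nitrone `C=CC[N+:3](=[CH2:5])[O-:9]`, whose other two neighbours are C5, a methylene end, and O9; a cyclopropyl group sits on C8 of the alkene `C1CC1[CH:8]=[CH2:6]`, whose other alkene carbon, C6, is a methylene end. The reaction as drawn is `C=CC[N+:3](=[CH2:5])[O-:9].C1CC1[CH:8]=[CH2:6]>>C=CC[N:3]1[CH2:5][C@H:8](C2CC2)[CH2:6][O:9]1`. The step drawn here, read from left to right, is a 1,3-dipolar cycloaddition of a nitrone to an alkene.

In the nitrone, N3 bears the formal positive charge, O9 bears the formal negative charge, and C5 is joined to N3 by a double bond. In the alkene, C8 carries one hydrogen beside the cyclopropyl group, and C6 carries two hydrogens. The drawing pairs the ends in one way: C5 meets the substituted carbon C8, and O9 meets the unsubstituted carbon C6. Two bonds form, C5-C8 and O9-C6. C5-N3 drops to a single bond, and C8-C6 drops to a single bond. At the saddle point the reacting atoms form a ring of five atoms, and the arrangement is endo, with cyclopropyl as the reference group. New in the product `C=CC[N:3]1[CH2:5][C@H:8](C2CC2)[CH2:6][O:9]1` is a five-membered ring closed by the two new bonds; N3 is neutral and bears the allyl group, O9 is neutral, and C8 is a drawn stereocentre bearing the cyclopropyl group.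

Measured from the separated molecules, the two barriers share one level, B3LYP-D3(BJ)/def2-SVP, which also gave geometries and harmonic frequencies; each gas counts as ideal, 1 atm, 298.15 K; in this class two molecules meet at the saddle point. A Gibbs free energy of activation adds to the electronic barrier the changes in zero-point energy, thermal enthalpy and, times minus the temperature, entropy. This step's barrier: 9.1 kcal/mol in electronic energy, 23.8 kcal/mol in free energy; the correction is +14.7 kcal/mol. +13.9 kcal/mol is the entropy term by itself: where two molecules moved and turned freely, one unit does so at the saddle point, and the rest has become vibration. Among 318 steps of this class the correction runs from +13.6 kcal/mol to +15.5 kcal/mol in four cases of five, with +14.6 kcal/mol as its median; the step told here lies inside that range. On a further step of the class add 14.6 kcal/mol to the electronic barrier and keep a margin of 1.0 kcal/mol: that held in at least four of five counted steps. For this step the sum is 23.7 kcal/mol, the computed barrier 23.8 kcal/mol: a gap of 0.1 kcal/mol, inside the margin.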